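Two bonds have to break in `CS[C@H]1[C@H](C)[C@@:4]2(C)[N:5]=[CH:8][C@@H:2]1[N:3]=[N:7]2>>CS[C@H]1[C@H](C)[C:4](C)=[N:5][CH:8]=[CH:2]1.[N:3]#[N:7]`: C4-N7 and N3-C2. No new connection between atoms is made, and every other change is a change of bond order between atoms already joined.

Read the starting material `CS[C@@H]1[C@@H:2]2[CH:8]=[N:5][C@@:4](C)([N:7]=[N:3]2)[C@H]1C` as a cage. C4 and C2 are its two bridgeheads, and three bridges of two atoms each run between them. One bridge is N3 and N7, joined by a double bond, with N3 on C2 and N7 on C4. Another is N5 and C8, also joined by a double bond, with N5 on C4 and C8 on C2. The third is a pair of saturated carbons: the one on C2 carries the methylthio group, and the one on C4 carries a methyl group. C4 has a methyl group of its own, while C2 and C8 each carry one hydrogen. Any two of the bridges make a six-membered ring.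

The bridge of two nitrogens is the part that leaves. With C4-N7 and N3-C2 gone, N3 and N7 are bonded to nothing but each other, and they come away as `[N:3]#[N:7]`. N7-N3 rises to a triple bond. The other two bridges stay behind as the single six-membered ring of `CS[C@@H]1[CH:2]=[CH:8][N:5]=[C:4](C)[C@H]1C`. C4-N5 rises to a double bond, C2-C8 rises to a double bond, and C8-N5 drops to a single bond.

In curly arrows this is one closed loop of three arrows around the ring of C2, C8, N5, C4, N7 and N3. The second electron pair of C8-N5 swings onto C2-C8, the pair of N3-C2 swings onto N7-N3, and the pair of C4-N7 swings onto C4-N5. The two saturated carbons stay out of the loop, and each keeps its group and its hydrogen.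

What the drawing leaves open is the height of the barrier to this loss of nitrogen.

Each number in a solvent rests on single points at the gas-phase geometries, in electronic energy at B3LYP-D3(BJ)/def2-SVP, and is set against the gas phase; the barrier is counted from the minimum at the reactant end of the path; up to 0.5 kcal/mol counts as about the same. For this step the calculation gives a barrier of 5.9 kcal/mol in the gas phase. In acetonitrile the conductor-like model raises the barrier by 1.6 kcal/mol and SMD raises it by 2.0 kcal/mol. In toluene the conductor-like model raises the barrier by 0.9 kcal/mol and SMD raises it by 1.0 kcal/mol. In the conductor-like model the barrier comes out 0.7 kcal/mol higher in acetonitrile than in toluene. By charge is meant the IAO charge. The labelled atoms are C2, C4, C8, N3, N5 and N7, the six atoms of the ring in `CS[C@@H]1[C@@H:2]2[CH:8]=[N:5][C@@:4](C)([N:7]=[N:3]2)[C@H]1C` that holds both the N3 and N7 bridge and the N5 and C8 bridge, and the bonds that change at them are C4-N7, N3-C2, C4-N5, N7-N3, C2-C8 and C8-N5. The labelled atoms bear about as much charge, whatever its sign, at the transition state as at the reactant end of the path. Of every 100 steps computed alike whose labelled atoms bear about as much charge, signs aside, at the transition state, acetonitrile in the conductor-like model lowers the barrier in 51, leaves it about the same in 33 and raises it in 16: this step is one of the 16 with the higher barrier; in SMD acetonitrile raises this step's barrier.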